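The azide `C=CC[N:9]=[N+:3]=[N-:2]` carries an allyl group on N9, the nitrogen bonded to carbon. N3 stands in the middle of the three-nitrogen chain with a positive formal charge, and N2 at the free end bears a negative formal charge and no substituent. The alkene `[CH2:8]=[C:4](C)C` has two methyl groups on C4 and no hydrogen there, while C8 is a methylene end with two hydrogens. Either end of the azide can meet either end of the alkene, and the two pairings define two rival paths from the same pair of molecules. In the path named substituted carbon at substituted nitrogen, N9-C4 and N2-C8 form. Written out, this path is `C=CC[N:9]=[N+:3]=[N-:2].C[C:4](C)=[CH2:8]>>C=CC[N:9]1[N:3]=[N:2][CH2:8][C:4]1(C)C`, and it leads to `C=CC[N:9]1[N:3]=[N:2][CH2:8][C:4]1(C)C`. In the path named substituted carbon at terminal nitrogen, N9-C8 and N2-C4 form. Written out, this path is `C=CC[N:9]=[N+:3]=[N-:2].C[C:4](C)=[CH2:8]>>C=CC[N:9]1[N:3]=[N:2][C:4](C)(C)[CH2:8]1`, and it leads to `C=CC[N:9]1[CH2:8][C:4](C)(C)[N:2]=[N:3]1`. Each product ring as drawn holds five atoms, three nitrogens and two carbons. In the first ring the two methyl groups stand on the carbon next to the allyl-bearing N9, and in the second they stand on the carbon next to N2. On both paths N9-N3 drops to a single bond and C4-C8 drops to a single bond, and the allyl double bond appears unchanged in both products.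

From the structures alone the forecaster reasoned that N2 would be the electrophilic end of the azide and N9 its nucleophilic end. The forecaster judged that the methyl groups would polarise the alkene, with C8 as its nucleophilic terminus. The forecaster expected that C4 would be the site to stabilise positive charge. Donation from the alkene into the azide was expected to control the reaction, and the forecaster expected that the dominant contact would join C8 to N2. The forecaster reasoned that the lagging bond to C4 would leave the charge on that tertiary carbon, where the methyl groups would help. The forecaster argued that the rival pairing would invert this polarity match and that its charge would sit on the wrong atoms. The forecaster expected that the substituted carbon at substituted nitrogen path would have the lower barrier.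

Energies are given in electronic energy at ωB97M-V/def2-TZVP//B3LYP-D3(BJ)/def2-SVP in the gas phase, unless something else is named, and a barrier is counted from the separated molecules. The blind forecast that the substituted carbon at substituted nitrogen path would have the lower barrier does not hold: the barrier in electronic energy above the separated molecules at ωB97M-V/def2-TZVP//B3LYP-D3(BJ)/def2-SVP in the gas phase on the substituted carbon at terminal nitrogen path, 21.9 kcal/mol, and that on the substituted carbon at substituted nitrogen path, 21.1 kcal/mol, are about the same.

Attention now turns to the geometry of the two saddle points. At each transition state the reacting atoms form a ring of five atoms, and two distances describe the new contacts. In the ring that carries C4 on N9, N2-C8 at the transition state of the substituted carbon at substituted nitrogen path, 2.11 Å, is shorter than N9-C4, 2.20 Å. In the ring that carries C8 on N9, N9-C8 at the transition state of the substituted carbon at terminal nitrogen path, 2.16 Å, and N2-C4, 2.18 Å, are about the same. With both geometries in view, the two barriers can be set against each other: the barrier in electronic energy above the separated molecules at ωB97M-V/def2-TZVP//B3LYP-D3(BJ)/def2-SVP in the gas phase of the substituted carbon at substituted nitrogen path and that of the substituted carbon at terminal nitrogen path lie 0.8 kcal/mol apart, which counts as about the same. The substituted carbon at substituted nitrogen path and the substituted carbon at terminal nitrogen path lie too close to name a winner.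

The next question is how far the new bonds have come at the two saddle points, and it needs a measure: bond orders are Wiberg bond orders in the IAO basis, at B3LYP-D3(BJ)/def2-SVP. Set side by side, the mean share of their change in bond order that the two forming bonds have made at the transition state of the substituted carbon at terminal nitrogen path, 34%, and that at the transition state of the substituted carbon at substituted nitrogen path, 34%, are about the same. The transition state is early in both paths. The balance between the two forming bonds is a separate question, and on it the synchronicity at the transition state of the substituted carbon at terminal nitrogen path, 0.98, is larger than that at the transition state of the substituted carbon at substituted nitrogen path, 0.87. Beyond the saddle points lie the two rings, and for the whole conversion the reaction energy in electronic energy between the separate, relaxed molecules of the two sides at ωB97M-V/def2-TZVP//B3LYP-D3(BJ)/def2-SVP in the gas phase on the substituted carbon at substituted nitrogen path, -30.9 kcal/mol, is higher than that on the substituted carbon at terminal nitrogen path, -32.4 kcal/mol. A final look goes to the functional behind the geometries, where the barrier in electronic energy above the separated molecules at B3LYP-D3(BJ)/def2-SVP in the gas phase on the substituted carbon at terminal nitrogen path, 15.0 kcal/mol, and that on the substituted carbon at substituted nitrogen path, 14.1 kcal/mol, are about the same.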